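Question: for the rearrangement `C[C:2](C(N)[CH:6]=[O:5])([OH:3])[C:7](=O)O>>C[C:2](C(N)[CH:6]([OH:5])[C:7](=O)O)=[O:3]`, follow the changing bonds along the computed path and state where the transition state lies, how the two bonds to the hydrogen change, and how high the barrier is.

Answer. At the reactant end of the path stands `C[C:2](C(N)[CH:6]=[O:5])([OH:3])[C:7](=O)O`. C2 carries a methyl group, the hydroxyl group made of O3 and H3, and the carboxyl carbon C7. Its remaining neighbour is the carbon with the amino group, and that carbon in turn holds the aldehyde carbon C6 with its oxygen O5. The product is `C[C:2](C(N)[CH:6]([OH:5])[C:7](=O)O)=[O:3]`. Reading the two structures against each other gives the list of changes. C7-C2 breaks and C6-C7 forms, so the carboxyl group moves from C2 to the aldehyde carbon. O3-H3 breaks and O5-H3 forms, so the hydrogen passes from one oxygen to the other. C2-O3 rises to a double bond, and C6-O5 drops to a single bond. The alcohol carbon ends as a ketone, the aldehyde carbon as an alcohol carbon. At the transition state the reacting atoms form a ring of six atoms.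

Three things are open. Where on the path does the transition state lie? Does the hydrogen leave O3 while it arrives at O5, or are these separate events? How high is the barrier?

Two conventions are needed for what comes next: bond orders are Wiberg bond orders in the IAO basis and charges are IAO charges; and energies are given in electronic energy at B3LYP-D3(BJ)/def2-SVP in the gas phase, unless something else is named, and a barrier is counted from the minimum at the reactant end of the path.

The place to look on the way up is the carboxyl carbon C7, which sits between its old partner C2 and its new partner C6, and beside it the hydrogen H3 between the two oxygens. The calculation finds that at 26% of the stretch of the path in which the bonds change the electronic energy at B3LYP-D3(BJ)/def2-SVP in the gas phase is 36.1 kcal/mol above the minimum at the reactant end of the path, with C6-C7 at 2.39 Å (bond order 0.06), O5-H3 at 1.67 Å (0.11), C7-C2 at 1.98 Å (0.63), O3-H3 at 0.99 Å (0.74).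

Next comes the top of the path. As to its position, the transition state comes at 54% of the stretch of the path in which the bonds change. Measured by the bonds themselves, judged by how far the bond changes have come, the transition state is central. For the carbon-carbon bond that is given up, set against the hydroxyl bond, C7-C2 is further along than O3-H3 at the transition state. The whole course has a simple form: the path runs in one stage.

The question on the hydrogen concerns the two oxygen-hydrogen contacts only. In the computed path, along the path O3-H3 and O5-H3 change together.

Now the height. The top of this path corresponds to a barrier in electronic energy above the minimum at the reactant end of the path at B3LYP-D3(BJ)/def2-SVP in the gas phase that comes to 52.4 kcal/mol. A second energy evaluation on the same geometries yields a barrier in electronic energy above the minimum at the reactant end of the path at ωB97M-V/def2-TZVP//B3LYP-D3(BJ)/def2-SVP in the gas phase that comes to 57.5 kcal/mol.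

What remains is the product end. There the things to inspect are the distance of C7 from the new ketone carbon C2, the length of its link to C6, and the place of the former H3 on O5. Close to the end of the stretch, at 97% of the stretch of the path in which the bonds change the electronic energy at B3LYP-D3(BJ)/def2-SVP in the gas phase is 10.1 kcal/mol above the minimum at the reactant end of the path, with C6-C7 at 1.69 Å (bond order 0.85), O5-H3 at 0.98 Å (0.75), C7-C2 at 2.59 Å (0.01), O3-H3 at 1.68 Å (0.11).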